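We begin at the reactant end of the path, where the four-membered ring is whole. Here is the step as drawn, from left to right, and I want you to read both sides with care: `N#Cc1cccc([C@H:1]2[CH:7]=[C:9](C(F)(F)F)[O:4]2)c1>>N#Cc1cccc(/[CH:1]=[CH:7]/[C:9](C(F)(F)F)=[O:4])c1`. As drawn, from left to right, this step is a four-electron ring opening of a 2H-oxete.

Take the left side atom by atom. The ring holds C1, C7, C9 and O4. C1 carries one hydrogen and a benzene ring, and that benzene ring has a cyano group in the meta position. C7 carries one hydrogen and shares the ring's double bond with C9. C9 carries the trifluoromethyl group and is bonded to O4, which is bonded in turn to C1. Now go to the right side. The ring has gone, and you see an open chain from the benzene ring through C1 and C7 to C9, with O4 as the carbonyl oxygen of a ketone on C9.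

Compare the two drawings bond by bond, and write the changes down for yourselves. O4-C1 breaks. O4-C9 rises to a double bond. C7-C1 rises to a double bond. C9-C7 drops to a single bond. You can read this from the structures; the energies along the way need the calculation.

Before you walk along the path, a word on the conventions. What follows is electronic energy at B3LYP-D3(BJ)/def2-SVP in the gas phase wherever nothing else is named, with each barrier counted from the minimum at the reactant end of the path. The bond orders are of Wiberg's kind, in the IAO basis.

Now keep your eye on O4-C1, the bond that breaks, and note its length and its order at each point I show you. In the calculation, 5% into the stretch of the path in which the bonds change, the electronic energy at B3LYP-D3(BJ)/def2-SVP in the gas phase stands at 6.6 kcal/mol above the minimum at the reactant end of the path; O4-C1 is 1.58 Å long (bond order 0.84).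

Where does the transition state lie? The transition state lies at 55% of the stretch of the path in which the bonds change. How high does it stand? The calculation finds a barrier in electronic energy above the minimum at the reactant end of the path at B3LYP-D3(BJ)/def2-SVP in the gas phase that comes to 16.9 kcal/mol. Right beside it belongs a barrier in electronic energy above the minimum at the reactant end of the path at ωB97M-V/def2-TZVP//B3LYP-D3(BJ)/def2-SVP in the gas phase that comes to 21.1 kcal/mol.

And how far has the bond change come at the transition state? Judged by how far the bond change has come at the transition state, 49% (under 40% early, over 60% late), the transition state is central; the per cent of the stretch says where it lies on the way, which is another measure. At what share of the stretch does O4-C1 reach its midpoint? O4-C1 reaches half of its change at 56% of the stretch of the path in which the bonds change. The path runs in one stage.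

Turn back to O4-C1 on the product side of the transition state, and read its length and its order again. On the computed path, 95% into the stretch of the path in which the bonds change, the electronic energy at B3LYP-D3(BJ)/def2-SVP in the gas phase stands at 6.2 kcal/mol above the minimum at the reactant end of the path; O4-C1 is 2.27 Å long (bond order 0.13).

At 95% of that stretch the path is not yet at its end: the energy there lies 38.3 kcal/mol above the minimum at the product end of the path. For the whole step, the calculation gives a -32.1 kcal/mol reaction energy in electronic energy between the minima at the two ends of the path at B3LYP-D3(BJ)/def2-SVP in the gas phase.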